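`C=CC(=O)N(C[CH:7]=[CH2:2])c1c(Nc2ncc3cc(-c4c(Cl)c(OC)cc(OC)c4Cl)ccc3n2)ccc(S(C)(=O)=O)[c:8]1`

How high is the barrier when the radical carbon C8 reaches for the far end of its own allyl group? Here is the step as drawn: `C=CC(=O)N(C[CH:7]=[CH2:2])c1c(Nc2ncc3cc(-c4c(Cl)c(OC)cc(OC)c4Cl)ccc3n2)ccc(S(C)(=O)=O)[c:8]1>>C=CC(=O)N1C[CH:7][CH2:2][c:8]2c(S(C)(=O)=O)ccc(Nc3ncc4cc(-c5c(Cl)c(OC)cc(OC)c5Cl)ccc4n3)c21`. The change drawn is an attack of an aryl radical on an allyl group that makes a six-membered ring.

I start with the bonds. C2-C8 forms. That is the one new bond, and nothing breaks as drawn. C2-C7 turns into a single bond. In the reactant, C8 is the radical carbon, and the double bond joins C7 and C2. In the product, C7 carries the radical.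

Now the neighbours. C8 sits on the aryl ring between two substituted carbons. One bears the amide nitrogen, and the other bears the methylsulfonyl group. The allyl group hangs on that same nitrogen, which also carries the acryloyl group. C7 bears the methylene link to nitrogen. C2 is a terminal methylene. So the new ring closes through C2, and C7 is a ring member too.

Two questions are open. How far apart are C2 and C8 in the transition structure? How much of the double bond remains there? I go to the optimised structure. The transition state shows C2-C8 of length 2.30 Å in the transition state, alongside a C2-C7 distance of 1.35 Å in the transition structure. Against that I set a C2-C7 distance of 1.32 Å at the reactant end and a C2-C7 distance of 1.49 Å in the path's last minimum. Beside those stands a C2-C8 distance of 1.52 Å at the path's product end.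

Now the energy. For what comes next, the scale is gas-phase electronic energy, from the starting minimum. A neural network potential named OrbMol v2 provided geometries and energies. How high is the climb? The calculation yields a barrier that comes to 4.3 kcal/mol. And where does the step finish? It closes with a -38.6 kcal/mol reaction energy from start to end of the path. The barrier belongs to a single starting conformer. The potential mimics ωB97M-V/def2-TZVPD.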